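The drawing of the reaction, `CN1[CH2:9][CH:6]=[C:8](c2cccc(C(F)(F)F)c2)[CH2:3]1>>Cn1[cH:9][cH:6][c:8](-c2cccc(C(F)(F)F)c2)[cH:3]1.[H][H]`, places a methyl group on the ring nitrogen, and that nitrogen is bonded to both C9 and C3, the two carbons that give up hydrogen. C3 is bonded in turn to C8, which carries a phenyl ring with a trifluoromethyl group at its meta position. C9 is bonded to C6, which carries one hydrogen, and C6 and C8 are joined by the one double bond of the ring. Each of C9 and C3 is a methylene carbon: C9 bears H9 beside one further hydrogen, and C3 bears H3 beside one further hydrogen. As drawn, from left to right, this step is a loss of dihydrogen from a five-membered ring (a 1,4-elimination across the ring). The reactant `CN1[CH2:9][CH:6]=[C:8](c2cccc(C(F)(F)F)c2)[CH2:3]1` is a pyrroline whose ring runs from the nitrogen through C9, C6, C8 and C3 and back to the nitrogen. The aryl ring and the methyl group lie outside this ring and hold no bond that changes. Two carbon-hydrogen bonds break in this step: C9-H9 breaks and C3-H3 breaks. One bond forms, H9-H3, between the hydrogens taken from C9 and C3. Within the ring, C9-C6 rises to a double bond, C8-C3 rises to a double bond, and C6-C8 drops to a single bond. The ring keeps all five of its atoms. What is new in `Cn1[cH:9][cH:6][c:8](-c2cccc(C(F)(F)F)c2)[cH:3]1` is a pyrrole ring with two carbon-carbon double bonds, in which C9 and C3 each bear one hydrogen; `[H][H]` is the dihydrogen set free. Barriers from the reactant at its lowest located minimum, in electronic energy, in the gas phase, on geometries optimised at B3LYP-D3(BJ)/def2-SVP. This step's barrier is 45.7 kcal/mol at B3LYP-D3(BJ)/def2-SVP and 46.4 kcal/mol at B3LYP-D3(BJ)/def2-TZVP: it moves by +0.7 kcal/mol. For that change the class's median is +0.9 kcal/mol over 149 steps computed alike; eight of ten lie between +0.3 kcal/mol and +1.7 kcal/mol; this step lies inside that span. A next step of this class computed alike: its barrier at B3LYP-D3(BJ)/def2-SVP plus the class's median, give or take 0.8 kcal/mol, is what to expect at B3LYP-D3(BJ)/def2-TZVP: it held in eight of ten or more of these steps. Tried on this step: 46.6 kcal/mol expected, 46.4 kcal/mol found at B3LYP-D3(BJ)/def2-TZVP: off by 0.2 kcal/mol, inside the allowance.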